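`c1ccc([N+:8](=[CH2:9])[O-:1])cc1.N#CC[CH:3]=[CH2:7]`

One position to watch: the group on N8. Five groups are tried there: phenyl, ethyl, allyl, (methoxycarbonyl)methyl and cyclopropyl. I write the five nitrones down: `C=[N+]([O-])c1ccccc1`, `C=[N+]([O-])CC`, `C=CC[N+](=C)[O-]`, `C=[N+]([O-])CC(=O)OC` and `C=[N+]([O-])C1CC1`. The partner is the same in all five: `C=CCC#N`.

Now what they share. I take the phenyl case with its labels: `c1ccc([N+:8](=[CH2:9])[O-:1])cc1.N#CC[CH:3]=[CH2:7]>>N#CC[C@H:3]1[O:1][N:8](c2ccccc2)[CH2:9][CH2:7]1`. N8 carries O1 and is double-bonded to C9. In the partner, the double bond joins C7, the terminal methylene, to C3, the carbon that carries the chain ending in the cyano group. Two bonds form: C9-C7 and O1-C3. C9-N8 drops to a single bond. C7-C3 drops to a single bond. O1, N8, C9, C7 and C3 close up into a ring of five atoms, and that holds for each member as drawn. Good, the skeleton of the step is settled.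

What differs? Only the group on N8. N8 is one of the five ring atoms, and the group stays outside the ring. None of its own bonds stands among the bonds that form. I sort the groups by the atom bound to N8. In phenyl and cyclopropyl that atom is a ring carbon, of a six-membered ring in the one and a three-membered ring in the other. In ethyl, allyl and (methoxycarbonyl)methyl it is a methylene carbon. Behind that methylene, ethyl has a methyl group, allyl has a carbon-carbon double bond and (methoxycarbonyl)methyl has the ester group. That gives me two sorts, with two members and three members.

I have three questions now. How high is each barrier? What does the saddle point look like for each group? Which other quantity goes along with the barrier?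

Energies come next, and the level is ωB97M-V/def2-TZVP//B3LYP-D3(BJ)/def2-SVP in the gas phase and the energies are given in electronic energy, unless something else is named; a barrier is counted from the separated molecules.

I start with one member of each sort, phenyl and ethyl. The barrier in electronic energy above the separated molecules at ωB97M-V/def2-TZVP//B3LYP-D3(BJ)/def2-SVP in the gas phase for the ethyl member, 8.9 kcal/mol, is higher than that for the phenyl member, 5.0 kcal/mol. Allyl and (methoxycarbonyl)methyl both put a methylene on N8, and I set them side by side. The barrier in electronic energy above the separated molecules at ωB97M-V/def2-TZVP//B3LYP-D3(BJ)/def2-SVP in the gas phase for the allyl member, 8.3 kcal/mol, and that for the (methoxycarbonyl)methyl member, 7.3 kcal/mol, are about the same. That leaves cyclopropyl, the other group with a ring carbon on N8. Here the calculation has a barrier for the cyclopropyl member of 9.2 kcal/mol in electronic energy above the separated molecules at ωB97M-V/def2-TZVP//B3LYP-D3(BJ)/def2-SVP in the gas phase. Across all five I note a range of 4.2 kcal/mol between the lowest and the highest value of the barrier in electronic energy above the separated molecules at ωB97M-V/def2-TZVP//B3LYP-D3(BJ)/def2-SVP in the gas phase in the series.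

On to the saddle point. By bond order is meant the Wiberg bond order in the IAO basis, at B3LYP-D3(BJ)/def2-SVP. I begin with phenyl, whose optimised structure has C9-C7 at 2.17 Å and O1-C3 at 2.19 Å at the transition state of the phenyl member. On average the two forming bonds stand at 35% of their change in bond order, and the transition state of the phenyl member is early. Cyclopropyl is my next stop. Its saddle point has C9-C7 at 2.10 Å and O1-C3 at 2.14 Å at the transition state of the cyclopropyl member. On average the two forming bonds stand at 40% of their change in bond order, and the transition state of the cyclopropyl member is central. Now the three groups with a methylene on N8. The transition state of the ethyl member is early. The transition state of the allyl member is early, and the transition state of the (methoxycarbonyl)methyl member is early.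

How evenly do the two new bonds change? I go through the members one at a time. Ethyl has a synchronicity of 0.91 at the transition state of the ethyl member, and (methoxycarbonyl)methyl has a synchronicity of 0.91 at the transition state of the (methoxycarbonyl)methyl member. Phenyl has a synchronicity of 0.89 at the transition state of the phenyl member, and allyl has a synchronicity of 0.89 at the transition state of the allyl member. Cyclopropyl has a synchronicity of 0.88 at the transition state of the cyclopropyl member.

One quantity remains on my list, and it belongs to the whole step. I draw the products, each with its five-membered ring: `N#CC[C@@H]1CCN(c2ccccc2)O1`, `CCN1CC[C@H](CC#N)O1`, `C=CCN1CC[C@@H](CC#N)O1`, `COC(=O)CN1CC[C@H](CC#N)O1` and `N#CC[C@@H]1CCN(C2CC2)O1`. Now the reaction energies. In rising order of the reaction energy in electronic energy between the separate, relaxed molecules of the two sides at ωB97M-V/def2-TZVP//B3LYP-D3(BJ)/def2-SVP in the gas phase: the phenyl member, -41.6 kcal/mol; the allyl member, -39.0 kcal/mol, and the (methoxycarbonyl)methyl member, -38.8 kcal/mol, about the same; the cyclopropyl member, -37.2 kcal/mol, and the ethyl member, -36.4 kcal/mol, about the same. Does the reaction energy go along with the barrier here? Among the five members, in every pair that differs in both, the lower barrier in electronic energy above the separated molecules at ωB97M-V/def2-TZVP//B3LYP-D3(BJ)/def2-SVP in the gas phase goes with the lower reaction energy between the separate, relaxed molecules of the two sides.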